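How high is the barrier of the step `C1CC1[N+:2](=[CH2:9])[O-:4].CC(C)OC[C:6]#[CH:3]>>CC(C)OC[C:6]1=[CH:3][O:4][N:2](C2CC2)[CH2:9]1`, and how does that number depend on the kind of energy quoted?

C9 is an unsubstituted methylene end bonded to N2, N2 carries the cyclopropyl group, and O4 is the negatively charged oxygen on the positively charged N2. C3 is the terminal alkyne carbon with its hydrogen, and C6 carries a methylene group that links it to the ether oxygen of an isopropyl ether. As drawn, from left to right, this step is a 1,3-dipolar cycloaddition of a nitrone to an alkyne. C9-C6 forms and O4-C3 forms, C9-N2 drops to a single bond, and C6-C3 drops to a double bond. The product holds a five-membered ring.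

From these structures the forecaster judged the alkyne to be essentially unactivated. The ether oxygen one carbon away from C6 should be a weak perturbation. The cyclopropyl group on nitrogen should not raise the barrier much. The linear alkyne would have to bend at the transition state. The forecaster expected the barrier of a generic pair with no electronic match. For the product the forecaster reasoned that the new bonds would outweigh the pi bonding given up. It expected a strongly negative reaction energy.

How high is the barrier? Energies are given in electronic energy at ωB97M-V/def2-TZVP//B3LYP-D3(BJ)/def2-SVP in the gas phase and a barrier is counted from the separated molecules, unless something else is named. The calculation gives an 11.7 kcal/mol barrier at ωB97M-V/def2-TZVP//B3LYP-D3(BJ)/def2-SVP in the gas phase, in electronic energy, above the separated molecules. The blind forecast of 14.5 kcal/mol for the barrier in electronic energy above the separated molecules at ωB97M-V/def2-TZVP//B3LYP-D3(BJ)/def2-SVP in the gas phase came out 2.8 kcal/mol too high.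

With zero-point energy, the step has a 13.0 kcal/mol barrier at ωB97M-V/def2-TZVP//B3LYP-D3(BJ)/def2-SVP in the gas phase, in electronic energy with zero-point energy, above the separated molecules. Enthalpy brings a 12.5 kcal/mol barrier at ωB97M-V/def2-TZVP//B3LYP-D3(BJ)/def2-SVP in the gas phase, in enthalpy, above the separated molecules. The next kind of energy gives the step a 26.2 kcal/mol barrier at ωB97M-V/def2-TZVP//B3LYP-D3(BJ)/def2-SVP in the gas phase, in free energy (harmonic, 1 atm), above the separated molecules. Going from electronic energy to free energy (harmonic, 1 atm) at B3LYP-D3(BJ)/def2-SVP in the gas phase raises the barrier, counted from the separated molecules, by 14.5 kcal/mol.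

The treatment of low modes after Grimme gives each vibration an entropy between that of a harmonic oscillator and that of a free rotor, closer to the rotor the softer the vibration, while zero-point energy and enthalpy stay harmonic. That treatment leads to a 26.9 kcal/mol barrier at ωB97M-V/def2-TZVP//B3LYP-D3(BJ)/def2-SVP in the gas phase, in free energy (low modes after Grimme, 1 atm), above the separated molecules. A change of standard state brings a 24.3 kcal/mol barrier at ωB97M-V/def2-TZVP//B3LYP-D3(BJ)/def2-SVP in the gas phase, in free energy (harmonic, 1 M), above the separated molecules. With the low modes treated after Grimme, the same change brings a 25.0 kcal/mol barrier at ωB97M-V/def2-TZVP//B3LYP-D3(BJ)/def2-SVP in the gas phase, in free energy (low modes after Grimme, 1 M), above the separated molecules.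

The step delivers a -43.3 kcal/mol reaction energy at ωB97M-V/def2-TZVP//B3LYP-D3(BJ)/def2-SVP in the gas phase, in electronic energy, between the minima at the two ends of the path. It also shows a -41.6 kcal/mol reaction energy at B3LYP-D3(BJ)/def2-SVP in the gas phase, in electronic energy, between the minima at the two ends of the path. The calculation also finds a -52.0 kcal/mol reaction energy at ωB97M-V/def2-TZVP//B3LYP-D3(BJ)/def2-SVP in the gas phase, in electronic energy, between the separate, relaxed molecules of the two sides. The blind forecast of -38.0 kcal/mol for the reaction energy in electronic energy between the separate, relaxed molecules of the two sides at ωB97M-V/def2-TZVP//B3LYP-D3(BJ)/def2-SVP in the gas phase came out 14.0 kcal/mol too high.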